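Which bonds have to be made and broken in `Fc1cc(F)cc([C:5]#[N+:7][CH2-:8])c1.CN(C)C(=O)[C:9]#[N:4]>>CN(C)C(=O)[C:9]1=[N:4][CH2:8][N:7]=[C:5]1c1cc(F)cc(F)c1`, and what stands on each side of it?

Two bonds have to be made, C5-C9 and C8-N4. The step drawn here, read from left to right, is a 1,3-dipolar cycloaddition of a nitrile ylide to a cyano group.

Take the left side one molecule at a time. The ylide, `[CH2-:8][N+:7]#[C:5]c1cc(F)cc(F)c1`, has a chain of three reacting atoms: C5, N7 and C8. C5 and N7 share a triple bond, and N7 bears the formal positive charge. C8 is a methylene end with two hydrogens; it bears the formal negative charge and is joined to N7 by a single bond. C5 carries a phenyl ring with a fluorine at each of the two meta positions. The second molecule, `CN(C)C(=O)[C:9]#[N:4]`, holds the cyano group: C9 and N4 share a triple bond, and C9 is bonded to the carbonyl carbon of a dimethylamide group.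

The right side is one molecule, `CN(C)C(=O)[C:9]1=[N:4][CH2:8][N:7]=[C:5]1c1cc(F)cc(F)c1`, with a ring of five atoms, running C5, C9, N4, C8, N7 and back to C5. The drawing breaks no bond outright. C9-N4 drops to a double bond, and C5 and N7 are joined by a double bond as well. C8 stands between the two ring nitrogens. The difluorophenyl ring sits on C5 and the dimethylamide group on C9, on neighbouring ring carbons. The product as drawn carries no formal charges.

The comparison is of electronic energies in the gas phase; a reaction energy is the difference between the separate, relaxed molecules of the two sides; both levels are run on one set of geometries, from B3LYP-D3(BJ)/def2-SVP. This step's reaction energy is -64.8 kcal/mol at B3LYP-D3(BJ)/def2-SVP and -67.3 kcal/mol at ωB97M-V/def2-TZVP, a shift of -2.5 kcal/mol. Within the class, over 54 counted steps, the median shift is -3.0 kcal/mol, with eight of ten between -3.8 kcal/mol and -2.5 kcal/mol; this step, one of those counted, lies at the upper end of that span. For a further step in this class, the reaction energy at ωB97M-V/def2-TZVP is estimated as the one at B3LYP-D3(BJ)/def2-SVP less 3.0 kcal/mol, give or take 0.8 kcal/mol, as far as that span reaches from the median; what the margin covers is the shift's spread among the counted steps, not the error of either level. On this step: -64.8 kcal/mol less 3.0 kcal/mol gives -67.8 kcal/mol; at ωB97M-V/def2-TZVP the calculation gives -67.3 kcal/mol, 0.5 kcal/mol away, inside the margin; without the median shift the two values lie 2.5 kcal/mol apart.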